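No number of the calculation was open to the forecaster; it could see the structures, the level, the medium and the list of bonds that change. The step as drawn runs `CC(C)(C[CH:8]=[CH2:1])[C:7](C)([NH2:4])[CH3:3]>>[H]/[N:4]=[C:7](\C)C(C)(C)C[CH:8]([CH3:1])[CH3:3]`.

In the reactant, C7 carries the amino group with N4 and H4, the methyl carbon C3, a second methyl group and a quaternary carbon with two methyl groups of its own. That quaternary carbon is joined through a methylene to the alkene carbons C8 and C1. In the product, N4 is doubly bonded to C7, C3 sits on C8, and the former H4 sits on C1, which has become a methyl group. What has to change can be read off the drawing: C1-H4 forms, C8-C3 forms, N4-H4 breaks and C3-C7 breaks, while C7-N4 rises to a double bond and C8-C1 drops to a single bond. At the transition state the reacting atoms H4, N4, C7, C3, C8 and C1 form a ring of six atoms.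

The forecaster reasoned that a methyl carbon would migrate here in place of a hydrogen. It reasoned that a carbon-carbon bond would be cleaved in the same act as a nitrogen-hydrogen bond. The forecaster pictured the methyl held between two carbons beyond normal bonding distance, and it thought this costlier than a hydrogen shift. The forecaster argued that an unactivated alkene and an amine as hydrogen donor would give little electronic assistance. The forecaster inferred its figure for the barrier from these costs. The forecaster reasoned that the bonds traded would roughly balance, so the transition state should be central. The forecaster guessed a length for the forming C8-C3 bond from a methyl passing between two carbons, and it guessed that N4-H4 would be stretched to suit a central transition state.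

How high is the step? Before a height can mean anything, its terms need fixing. Unless something else is named, an energy here is an electronic energy at ωB97M-V/def2-TZVP on geometries from B3LYP-D3(BJ)/def2-SVP in the gas phase, and a barrier is counted from the minimum at the reactant end of the path. The calculation gives a barrier of 90.3 kcal/mol in electronic energy above the minimum at the reactant end of the path at ωB97M-V/def2-TZVP//B3LYP-D3(BJ)/def2-SVP in the gas phase. The blind forecast of 68.0 kcal/mol for the barrier in electronic energy above the minimum at the reactant end of the path at ωB97M-V/def2-TZVP//B3LYP-D3(BJ)/def2-SVP in the gas phase came out 22.3 kcal/mol too low. And how does the step balance overall? The computed path closes with a -9.7 kcal/mol reaction energy in electronic energy between the minima at the two ends of the path at ωB97M-V/def2-TZVP//B3LYP-D3(BJ)/def2-SVP in the gas phase. At this level the step is more downhill than the rough balance that the forecaster expected.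

A height leaves the shape of the saddle point open, so the distances have to be asked for one at a time. The finished carbon-carbon bond has C8-C3 measuring 1.53 Å at the product end of the path, and the saddle point has C8-C3 measuring 2.13 Å at the transition state. The forecast of 2.20 Å for C8-C3 came out 0.07 Å too long, which counts as a hit.

The hydrogen on nitrogen needs the same check. The amine starts with N4-H4 measuring 1.02 Å at the reactant end of the path, and the saddle point has N4-H4 measuring 1.09 Å at the transition state. The forecast of 1.35 Å for N4-H4 came out 0.26 Å too long.

Two bonds of the ring remain. The bond that C3 gives up has C3-C7 measuring 1.54 Å at the reactant end of the path and then C3-C7 measuring 2.39 Å at the transition state. The new bond to hydrogen has C1-H4 measuring 1.70 Å, with C1-H4 measuring 1.10 Å at the product end of the path.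

How far has each bond come? Lengths need a second measure beside them, and the atoms need a look as well. By bond order is meant the Wiberg bond order in the IAO basis, by charge the IAO charge, at B3LYP-D3(BJ)/def2-SVP. At nitrogen the reactant has a charge of -0.55 e on N4 at the reactant end of the path, and the saddle point has a charge of -0.41 e on N4 at the transition state. For the methyl carbon the pair is a charge of -0.39 e on C3 at the reactant end of the path and a charge of -0.53 e on C3 at the transition state. For the terminal alkene carbon the pair is a charge of -0.29 e on C1 at the reactant end of the path and a charge of -0.46 e on C1 at the transition state.

The optimised saddle point has the two forming bonds at a bond order of 0.49 for C8-C3 and a bond order of 0.18 for C1-H4. The two breaking bonds stand at a bond order of 0.71 for N4-H4 and a bond order of 0.31 for C3-C7. The two bonds that change in order stand at a bond order of 1.41 for C7-N4 and a bond order of 1.45 for C8-C1.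

Each bond can also be set against its own whole change. C3-C7 stands at 69% of its change in bond order, while C8-C3 stands at 48% of its change in bond order. N4-H4 stands at 23% of its change in bond order, and C1-H4 stands at 19% of its change in bond order. Along the path N4-H4 lags behind C3-C7. Does the path fall apart into separate events? Along the path the bonds change in one stage. The four forming and breaking bonds have made 40% of their change in bond order on average at the transition state. Where, then, does the saddle point sit along the path? The blind forecast that the transition state would be central does not hold: the saddle point is early.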